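What happens in `C/[CH:7]=[C:5](O)\[C:2](N)=[C:8](\C)O>>C[CH:7]1[C:5](O)=[C:2](N)[C:8]1(C)O`, and how high is the barrier of this step?

The bonds that change in this step: a carbon-carbon bond forms, a carbon-carbon single bond becomes a double bond and two carbon-carbon double bonds become single bonds; the members of its class, steps that start from one molecule, drawn from a public data set and recomputed here, share this pattern. The sorting looks at the changing bonds and at which of them share an atom, at nothing beyond in the molecule; the members hold up to 10 non-hydrogen atoms.

Start with the groups on the four reacting carbons of the reactant, an open-chain diene. C7 carries one hydrogen and a methyl group. Its double-bond partner, C5, carries a hydroxyl group. C2 is joined to C5 by a single bond and carries an amino group. Its double-bond partner, C8, carries a methyl group and a hydroxyl group. Nothing in the reactant bears a formal charge, and the chain holds no ring.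

C7 and C8 are the two ends of the diene, and the new single bond C8-C7 forms between them. C5-C7 drops to a single bond, C2-C8 drops to a single bond, and C5-C2 rises to a double bond. At the saddle point these four carbons form a ring of four atoms. The product is a four-membered carbon ring, and its double bond joins the hydroxyl-bearing C5 to the amino-bearing C2. C7 and C8 are now saturated ring carbons: C7 bears a hydrogen and a methyl group, and C8 bears a methyl group and a hydroxyl group.

Barriers from the minimum at the reactant end of the path, in electronic energy, in the gas phase, on geometries optimised at B3LYP-D3(BJ)/def2-SVP. This step's barrier reads 45.5 kcal/mol at B3LYP-D3(BJ)/def2-SVP and 47.8 kcal/mol at ωB97M-V/def2-TZVP, a move by +2.3 kcal/mol. Over 388 steps of the class, computed alike, that change has a median of +1.2 kcal/mol; its middle eight tenths run from -0.1 kcal/mol to +2.5 kcal/mol: this step lies inside that span. The class moves by +1.2 kcal/mol in the median, by less than its allowance; on a single step the median may help or not; for a next step computed alike expect the barrier at ωB97M-V/def2-TZVP within 1.3 kcal/mol of its barrier at B3LYP-D3(BJ)/def2-SVP plus the class's median: in the class itself that held for eight of ten or more of the steps. If nothing is added, this step's barrier at B3LYP-D3(BJ)/def2-SVP is 2.3 kcal/mol off the one at ωB97M-V/def2-TZVP; once the median is added the distance is 1.1 kcal/mol (the sum: 46.7 kcal/mol): within the allowance. The 388 steps counted include this step.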